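I begin with the drawing: `c1(ccc(cc1)C)S(=O)(=O)NC(/[CH:6]=[CH:8]/c1ccc(cc1)F)=O.o1[cH:3][cH:9][cH:7][cH:1]1>>O=C(NS(=O)(c1ccc(C)cc1)=O)[C@H:6]1[C@H:8](c2ccc(cc2)F)[C@@H:3]2O[C@H:1]1[CH:7]=[CH:9]2`. The alkene of the substrate is C6-C8. C6 carries the carbonyl group, and that carbonyl is joined to the sulfonamide nitrogen. C8 carries the fluorophenyl ring. In the furan, C1 and C3 are the two carbons bonded to oxygen. C7 and C9 sit between them.

Now the bonds. Two bonds form: C8-C3 and C6-C1. C6-C8 drops to a single bond. C3-C9 and C7-C1 drop to single bonds. C9-C7 turns into a double bond. In the product, the oxygen bridges C1 and C3. I commit to that reading and move on.

In kind, the step is a Diels-Alder reaction.

What should this step cost? The forecaster reasoned that the furan would be a poor diene because the reaction would give up the stabilization of its ring. It judged that the carbonyl and sulfonyl groups would activate the alkene only moderately. The forecaster argued that conjugation between the aryl group and the alkene would be lost. It thought the alkene would be harder to approach than a simple acrylic derivative. The forecaster expected nothing to polarize the carbonyl in the gas phase with no catalyst at hand. The forecaster inferred its figure for the barrier from these points.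

Where should the two new bonds stand? The forecaster reasoned that the carbonyl would make C8 the electrophilic end of the alkene. It expected the furan to attack there through C3. Negative charge should then sit on C6 beside the carbonyl. Positive charge should sit on the furan near its oxygen. The forecaster thought the aryl group on C8 would oppose this only somewhat. It concluded that C8-C3 would be the well-formed bond at the transition state and that C6-C1 would be clearly longer. Behind both geometries and energies stands the neural network potential OrbMol v2. The potential was built to copy ωB97M-V with def2-TZVPD. A small network trained on similar steps at the potential's target DFT level corrected geometries and energies alike.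

Now I look at the transition state. The optimised structure shows lengths of 2.01 Å for C8-C3 and 2.18 Å for C6-C1 at the transition state. The forecast of 2.03 Å for C8-C3 lay 0.02 Å too long. The forecast of 2.45 Å for C6-C1 turned out 0.27 Å too long. Beside these I set C8-C3 at 1.56 Å at the path's product end and C6-C1 at 1.57 Å at the end of the path.

Next I want the bonding. GFN2-xTB gave both the charges and the Wiberg bond orders. For the new bonds the computation yields a bond order of 0.44 for C8-C3 in the transition structure and a bond order of 0.33 for C6-C1. The alkene bond of the substrate shows a bond order of 1.36 for C6-C8. The furan ring shows a bond order of 1.27 for C3-C9, a bond order of 1.58 for C9-C7 and a bond order of 1.30 for C7-C1.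

Which partner gives electrons? The furan has given up electron density at the transition state, and the substrate has taken up electron density at the saddle point.

Now the height.

Values are gas-phase electronic energy, counted from the two partners' complex. The climb comes out as a 24.7 kcal/mol barrier. The blind guess of 26.0 kcal/mol for the barrier lay 1.3 kcal/mol too high. Last comes an energy change of -3.6 kcal/mol, from the first minimum to the last. One arrangement and conformer of the partners was followed, and a lower one may exist. The carbonyl group on the alkene lies under the diene (endo), and the other approach is not told here.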